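`C[C:8](C)=[N+:9](C)[N:6]([O-:7])[CH:4]=O`

Let us start with the bonds. C8-C4 forms and C4-N6 breaks: the formyl carbon C4 leaves N6 and ends up on C8. Here is the whole step with its labels: `C[C:8](C)=[N+:9](C)[N:6]([O-:7])[CH:4]=O>>C[C:8](C)([CH:4]=O)[N:9](C)[N:6]=[O:7]`.

In the reactant `C[C:8](C)=[N+:9](C)[N:6]([O-:7])[CH:4]=O`, C8 carries two methyl groups and is drawn with a double bond to N9, which holds the positive formal charge and a methyl group of its own. N9 is bonded to N6, and N6 bears both the oxide O7, with the negative formal charge, and the formyl group at C4. In the product `C[N:9]([N:6]=[O:7])[C:8](C)(C)[CH:4]=O` both formal charges are gone. C8-N9 drops to a single bond. N6-O7 rises to a double bond, and C8 now has four carbon or nitrogen neighbours, the formyl carbon among them.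

C4 moves from N6 across N9 to C8, so at the saddle point C4, N6, N9 and C8 make up a four-membered ring of reacting atoms, while N6-O7 lies outside that ring.

Now the energies, and we need a convention on the board: barriers are counted from the minimum at the reactant end of the path; unless something else is named they are given in electronic energy, in the gas phase, at B3LYP-D3(BJ)/def2-SVP. That is also where the saddle point and the two minima beside it were optimised; all other levels are single points on these structures.

What is open? How high is the climb for this formyl shift? What does the dispersion term do to it? And how much does the number differ once we take the same structures to the other levels?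

We write the shifts down ahead of the barriers. For the dispersion term we note that at B3LYP-D3(BJ)/def2-SVP, in electronic energy, the D3(BJ) dispersion term moves the barrier, counted from the minimum at the reactant end of the path, by 0.1 kcal/mol, which counts as about the same. Next we change both functional and basis set. Set against B3LYP-D3(BJ)/def2-SVP, M06-2X/def2-TZVP//B3LYP-D3(BJ)/def2-SVP raises the barrier, counted from the minimum at the reactant end of the path, by 5.1 kcal/mol, both in electronic energy in the gas phase. Then the remaining level on our list. Set against B3LYP-D3(BJ)/def2-SVP, ωB97M-V/def2-TZVP//B3LYP-D3(BJ)/def2-SVP raises the barrier, counted from the minimum at the reactant end of the path, by 2.7 kcal/mol, both in electronic energy in the gas phase.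

Now the barriers themselves go up on the board. At the geometry's own level the formyl shift has a 24.2 kcal/mol barrier in electronic energy above the minimum at the reactant end of the path at B3LYP-D3(BJ)/def2-SVP in the gas phase. With the dispersion term left out, the calculation finds a 24.4 kcal/mol barrier in electronic energy above the minimum at the reactant end of the path at B3LYP/def2-SVP//B3LYP-D3(BJ)/def2-SVP in the gas phase. The next single point comes out as a 29.3 kcal/mol barrier in electronic energy above the minimum at the reactant end of the path at M06-2X/def2-TZVP//B3LYP-D3(BJ)/def2-SVP in the gas phase. The last entry in this column is a 26.9 kcal/mol barrier in electronic energy above the minimum at the reactant end of the path at ωB97M-V/def2-TZVP//B3LYP-D3(BJ)/def2-SVP in the gas phase.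

What about the energy between the two minima? In the same order of levels, we begin with a reaction energy in electronic energy between the minima at the two ends of the path at B3LYP-D3(BJ)/def2-SVP in the gas phase that comes to -27.5 kcal/mol. Beside it stands a reaction energy in electronic energy between the minima at the two ends of the path at B3LYP/def2-SVP//B3LYP-D3(BJ)/def2-SVP in the gas phase that comes to -27.1 kcal/mol. Then we have a reaction energy in electronic energy between the minima at the two ends of the path at M06-2X/def2-TZVP//B3LYP-D3(BJ)/def2-SVP in the gas phase that comes to -28.9 kcal/mol. The column closes with a reaction energy in electronic energy between the minima at the two ends of the path at ωB97M-V/def2-TZVP//B3LYP-D3(BJ)/def2-SVP in the gas phase that comes to -32.0 kcal/mol.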